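Let us put the ring of reacting atoms on the board, starting from `CC(=O)/[CH:2]=[N+:4](/C)[O-:5].C[C:1](C)=[CH:9]C(F)(F)F>>CC(=O)[C@H:2]1[N:4](C)[O:5][C:1](C)(C)[C@@H:9]1C(F)(F)F`. At the saddle point, C2, N4, O5, C1 and C9 form a ring of five atoms. On the left, N4 carries the formal plus charge and O5 the formal minus charge, and C2, which bears the acetyl group, is double-bonded to N4. The alkene has two methyl groups on C1 and the trifluoromethyl group on C9. Two bonds form, C2-C9 and O5-C1, and C2-N4 and C9-C1 each drop to a single bond. The step drawn here, read from left to right, is a 1,3-dipolar cycloaddition of a nitrone to an alkene. The saddle point in front of us is endo, with the acetyl carbonyl group s-trans to the reacting C2-N4 double bond.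

We optimise this saddle point and the minima on both sides at B3LYP-D3(BJ)/def2-SVP, and we call that the geometry's own level. Every other level we bring in is a single point on those geometries. Two questions go on the board. How high is the barrier at each level? And how far does each single point stand from the geometry's own level?

One convention comes in here: unless something else is named, barriers are counted from the separated molecules and given in electronic energy, in the gas phase, at B3LYP-D3(BJ)/def2-SVP. We start at the geometry's own level, with a barrier that comes to 6.4 kcal/mol above the separated molecules, in electronic energy at B3LYP-D3(BJ)/def2-SVP in the gas phase. Our first single point brings a barrier that comes to 13.6 kcal/mol above the separated molecules, in electronic energy at B3LYP-D3(BJ)/def2-TZVP//B3LYP-D3(BJ)/def2-SVP in the gas phase. The second has a barrier that comes to 12.0 kcal/mol above the separated molecules, in electronic energy at PBE0-D3(BJ)/def2-TZVP//B3LYP-D3(BJ)/def2-SVP in the gas phase. With the third we reach a barrier that comes to 7.3 kcal/mol above the separated molecules, in electronic energy at M06-2X/6-31G(d)//B3LYP-D3(BJ)/def2-SVP in the gas phase. The fourth brings a barrier that comes to 8.0 kcal/mol above the separated molecules, in electronic energy at ωB97X-D/def2-SVP//B3LYP-D3(BJ)/def2-SVP in the gas phase. The fifth has a barrier that comes to 11.7 kcal/mol above the separated molecules, in electronic energy at ωB97X-D/6-311+G(d,p)//B3LYP-D3(BJ)/def2-SVP in the gas phase.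

Now the two ends of the step, in the same order of levels. The geometry's own level brings a reaction energy of -29.5 kcal/mol between the separate, relaxed molecules of the two sides, in electronic energy at B3LYP-D3(BJ)/def2-SVP in the gas phase. The first two single points have a reaction energy of -19.7 kcal/mol between the separate, relaxed molecules of the two sides, in electronic energy at B3LYP-D3(BJ)/def2-TZVP//B3LYP-D3(BJ)/def2-SVP in the gas phase and a reaction energy of -28.7 kcal/mol between the separate, relaxed molecules of the two sides, in electronic energy at PBE0-D3(BJ)/def2-TZVP//B3LYP-D3(BJ)/def2-SVP in the gas phase. The third and fourth bring a reaction energy of -39.9 kcal/mol between the separate, relaxed molecules of the two sides, in electronic energy at M06-2X/6-31G(d)//B3LYP-D3(BJ)/def2-SVP in the gas phase and a reaction energy of -37.7 kcal/mol between the separate, relaxed molecules of the two sides, in electronic energy at ωB97X-D/def2-SVP//B3LYP-D3(BJ)/def2-SVP in the gas phase. The fifth has a reaction energy of -31.6 kcal/mol between the separate, relaxed molecules of the two sides, in electronic energy at ωB97X-D/6-311+G(d,p)//B3LYP-D3(BJ)/def2-SVP in the gas phase.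

That leaves our second question, and we return to the barriers, taking the single points one at a time. We begin with going from B3LYP-D3(BJ)/def2-SVP to B3LYP-D3(BJ)/def2-TZVP//B3LYP-D3(BJ)/def2-SVP, in electronic energy in the gas phase, raises the barrier, counted from the separated molecules, by 7.2 kcal/mol. Next on the board, going from B3LYP-D3(BJ)/def2-SVP to PBE0-D3(BJ)/def2-TZVP//B3LYP-D3(BJ)/def2-SVP, in electronic energy in the gas phase, raises the barrier, counted from the separated molecules, by 5.6 kcal/mol. For the third single point, going from B3LYP-D3(BJ)/def2-SVP to M06-2X/6-31G(d)//B3LYP-D3(BJ)/def2-SVP, in electronic energy in the gas phase, moves the barrier, counted from the separated molecules, by 0.9 kcal/mol: the two values count as about the same. Then, for the fourth, going from B3LYP-D3(BJ)/def2-SVP to ωB97X-D/def2-SVP//B3LYP-D3(BJ)/def2-SVP, in electronic energy in the gas phase, raises the barrier, counted from the separated molecules, by 1.6 kcal/mol. We close the list with the fifth: going from B3LYP-D3(BJ)/def2-SVP to ωB97X-D/6-311+G(d,p)//B3LYP-D3(BJ)/def2-SVP, in electronic energy in the gas phase, raises the barrier, counted from the separated molecules, by 5.3 kcal/mol.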